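The bonds to make and break can be read off `N[CH:9]=[CH2:2].C#C[C:1](=O)[C:6](=O)O>>C#C[C:1](=O)[CH2:2][CH:9](N)[C:6](=O)O`. Its class: steps of two public data sets, computed anew, in which bonds between the same elements form, break and change their order in the same pattern. Two bonds form here, C9-C6 and C2-C1, one breaks, C6-C1, and C9-C2 drops to a single bond. Every atom of both molecules ends up in the one product.

What is the left-hand molecule? `[CH2:2]=[CH:9]N` is aminoethene: a carbon-carbon double bond, C9-C2, with an amino group and one hydrogen on C9 and two hydrogens on C2, the methylene end. And the right-hand one? `C#C[C:1](=O)[C:6](=O)O` is a chain of four carbons. At one end stands a carbon-carbon triple bond, the ethynyl group, attached to C1. C1 is a ketone carbon, with its doubly bonded oxygen. Next to it stands C6, the carbon of a carboxylic acid group, with a doubly bonded oxygen and a hydroxyl group.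

Where does the change happen? The two neighbouring carbonyl carbons are parted, and each is joined to one carbon of the double bond: C6 to C9, C1 to C2. At the saddle point the reacting atoms C1, C2, C9 and C6 form a ring of four atoms. The ethynyl group, the amino group and the oxygens stay on the atoms that hold them as drawn.

What is new in `C#C[C:1](=O)[CH2:2][CH:9](N)[C:6](=O)O`? C2 is now a methylene group between the ketone carbon C1 and C9, and C9 bears the amino group, one hydrogen, C2 and the acid carbon C6, which makes the product an amino acid.

Barriers from the separated molecules, in electronic energy, in the gas phase, on geometries optimised at B3LYP-D3(BJ)/def2-SVP. 0.0 kcal/mol: by so much this step's barrier moves from M06-2X/def2-TZVP, 38.7 kcal/mol, to ωB97M-V/def2-TZVP, 38.7 kcal/mol. Over 189 steps of the class, computed alike, that change has a median of +0.1 kcal/mol; its middle eight tenths run from -1.0 kcal/mol to +1.5 kcal/mol: this step lies inside that span. The class's median move, +0.1 kcal/mol, is small: what counts on a next step of this class computed alike is the allowance: the barrier at M06-2X/def2-TZVP with the median added came within 1.4 kcal/mol of the barrier at ωB97M-V/def2-TZVP in eight of ten or more of these steps. For this step too the sum came within the allowance: 38.8 kcal/mol, 0.1 kcal/mol from its barrier at ωB97M-V/def2-TZVP; with nothing added the two barriers lie 0.0 kcal/mol apart; this step is one of the 189 steps counted.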